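`Fc1ccc([N:1]=[N+:2]=[N-:8])cc1.N#CC[CH:3]=[CH2:4]>>N#CC[C@H:3]1[N:8]=[N:2][N:1](c2ccc(F)cc2)[CH2:4]1`

`Clc1ccccc1[N:1]=[N+:2]=[N-:8].N#CC[CH:3]=[CH2:4]>>N#CC[C@@H:3]1[N:8]=[N:2][N:1](c2ccccc2Cl)[CH2:4]1`

Taken from left to right as drawn, each of the two reactions is a 1,3-dipolar cycloaddition of an azide to an alkene.

One change separates the two structures: the group on N1 is 4-fluorophenyl in the 4-fluorophenyl member and 2-chlorophenyl in the 2-chlorophenyl member. Left-hand side of each: two separate molecules. One is the azide, a chain of three nitrogens, N1, N2 and N8, with N1 carrying the group, N2 drawn with a positive formal charge and N8 with a negative one. The other, the same in both members, is an alkene: C3 carries a cyanomethyl group, C4 is the methylene end, and C4-C3 is a double bond. Right-hand side of each: one neutral molecule with a five-membered ring, running N1, N2, N8, C3, C4. Two bonds form, N1-C4 and N8-C3, and neither is there on the left. N1-N2 drops to a single bond and C4-C3 drops to a single bond. The formal charges on N2 and N8 are gone as well. Position of the group, for later: on both sides it is bonded straight to N1, an atom whose bonds change. The halogen stands further off. In the 4-fluorophenyl member it is on the ring carbon across from the one bonded to N1, and in the 2-chlorophenyl member it is on the ring carbon right next to that one.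

Reaction energies are ranked with their signs, the more negative being the lower, and not ranked at 1.0 kcal/mol or less apart; one definition serves both members: right-hand side less left-hand side, taken between the separate, relaxed molecules of the two sides; the reaction energies compared are electronic ones, for the gas phase; the structures of reactants and products were optimised once, at B3LYP-D3(BJ)/def2-SVP, and both levels use them. The 4-fluorophenyl member's reaction energy at M06-2X/def2-TZVP amounts to -28.2 kcal/mol, the 2-chlorophenyl member's to -29.0 kcal/mol; neither is named as the lower, since 0.8 kcal/mol is too close to call. For the reaction energy at ωB97M-V/def2-TZVP the calculation returns -31.0 kcal/mol for the 4-fluorophenyl member and -32.8 kcal/mol for the 2-chlorophenyl member: the 2-chlorophenyl member is lower in reaction energy by 1.8 kcal/mol. The difference, the 2-chlorophenyl member's reaction energy less the 4-fluorophenyl member's, is itself a reaction energy: that of a formal exchange, the 2-chlorophenyl member's reaction run forwards and the 4-fluorophenyl member's run backwards. From M06-2X/def2-TZVP to ωB97M-V/def2-TZVP, -2.8 kcal/mol is the shift of the 4-fluorophenyl member's reaction energy and -3.8 kcal/mol that of the 2-chlorophenyl member's; that takes the difference from -0.8 kcal/mol to -1.8 kcal/mol: a change of 1.0 kcal/mol. From 758 reactions of this class 837 pairs were formed and counted: a pair's difference changes by a median of 0.2 kcal/mol, against 3.3 kcal/mol for a reaction energy alone, both as sizes; in eight pairs out of ten the change is 0.4 kcal/mol or less; of 538 pairs with a lower member at M06-2X/def2-TZVP, that member is still the lower at ωB97M-V/def2-TZVP in 514, the other one in none, and the call is too close in 24; this pair was itself counted for the class. On a further pair from this class, the difference at M06-2X/def2-TZVP is kept as the estimate at ωB97M-V/def2-TZVP, with 0.4 kcal/mol either way covering eight cases out of ten; the ranking is kept in 514 of 538 ranked pairs; one reaction energy alone shifts by 3.3 kcal/mol in the median, at least double the 0.2 kcal/mol of a difference; agreement between the two settings is counted; the accuracy of either level is a separate matter. Carried over unchanged, this pair's difference would be off by 1.0 kcal/mol, outside the 0.4 kcal/mol allowed; the call is too close at M06-2X/def2-TZVP; at ωB97M-V/def2-TZVP the lower reaction energy belongs to the 2-chlorophenyl member.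

How often such an estimate holds was counted on some computed cases of the class; for further cases it may hold less often.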